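Which bonds have to be made and broken, and between which named atoms, in `C[C:8](=[CH2:6])/[CH:2]=[CH:7]\[CH:3]=[CH:10]/[CH2:5]c1ccccc1>>C/[C:8]([CH3:6])=[CH:2]/[CH:7]=[CH:3]\[CH:10]=[CH:5]/c1ccccc1`?

The step drawn here, read from left to right, is a [1,7]-sigmatropic hydrogen shift.

H5-C6 forms and H5-C5 breaks. H5 is the one atom that changes its bonding partner: it leaves C5 and ends on C6.

What is the reactant? It is an open carbon chain with a phenyl group at one end, and it carries no formal charge. The chain runs from C6 through C8, C2, C7, C3 and C10 to C5, and five carbons lie between the two reacting ends. Its three double bonds, C8-C6, C7-C2 and C10-C3, alternate with single bonds, which makes it a triene.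

What sits at the two atoms that exchange H5? C5 is a methylene carbon: it bears H5, a second hydrogen and the phenyl group, and it is singly bonded to C10. C6 is a methylene end: it bears two hydrogens and is doubly bonded to C8, which also carries a methyl group.

What happens along the chain? C8-C6, C7-C2 and C10-C3 each drop to a single bond. C2-C8, C3-C7 and C5-C10 each rise to a double bond.

What is new in the product? C6 is now a methyl carbon bearing the former H5, so C8 carries two methyl groups, and C5 bears the phenyl group and one hydrogen. No ring forms or opens in the chain, and reactant and product are isomers.

Electronic energies in the gas phase, barriers from the reactant at its lowest located minimum; both levels on geometries from B3LYP-D3(BJ)/def2-SVP. Between M06-2X/def2-TZVP and ωB97M-V/def2-TZVP this step's barrier moves by +1.4 kcal/mol: from 22.2 kcal/mol to 23.6 kcal/mol. Eight of ten of the 151 steps of its class computed alike show a move between +1.0 kcal/mol and +1.9 kcal/mol, with a median of +1.4 kcal/mol: this step lies inside that span. For a next step of this class computed alike: add the class's median to the barrier at M06-2X/def2-TZVP and allow for 0.5 kcal/mol: so near the sum came to the barrier at ωB97M-V/def2-TZVP in eight of ten or more of these steps. On this step itself 22.2 kcal/mol with the median added gives 23.6 kcal/mol, 0.0 kcal/mol from the 23.6 kcal/mol at ωB97M-V/def2-TZVP: within that allowance.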